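Four atoms make up the ring of reacting atoms at the saddle point of `C=[N:8][C:7](=O)[NH:5][C:3](=C)C>>C=[N:8][C:3](=C)C.O=[C:7]=[NH:5]`: C3, N5, C7 and N8. What can be trusted from the drawing alone? In the reactant, N8 is bonded to C7, C7 to N5, and N5 to C3. C7 also carries the oxygen, and N8 carries a doubly bonded methylene end. Which bonds have to change? C3-N8 forms, joining the two ends of that chain. Two bonds break, N5-C3 and C7-N8. N5-C7 rises to a double bond. The products are `C=NC(=C)C` and `N=C=O`.

The drawing stops there, and three questions remain. How high is the barrier? How far does that number differ from level to level? What does the reaction energy come to?

A number means little until its terms are pinned down. The saddle point and the minima on both sides were optimised at B3LYP-D3(BJ)/def2-SVP, and each other level is a single point on those structures. Energies are given in electronic energy at B3LYP-D3(BJ)/def2-SVP in the gas phase, unless something else is named, and a barrier is counted from the minimum at the reactant end of the path.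

What does a change of level do to the barrier? Set against B3LYP-D3(BJ)/def2-SVP, B3LYP/def2-SVP//B3LYP-D3(BJ)/def2-SVP moves the barrier, counted from the minimum at the reactant end of the path, by 0.7 kcal/mol, which counts as about the same, both in electronic energy in the gas phase. One more shift remains to be asked about. Set against B3LYP-D3(BJ)/def2-SVP, ωB97M-V/def2-TZVP//B3LYP-D3(BJ)/def2-SVP moves the barrier, counted from the minimum at the reactant end of the path, by 0.5 kcal/mol, which counts as about the same, both in electronic energy in the gas phase.

A shift is a difference, and the height itself is still open. How high, then, does the saddle point stand? In the order used so far, with the level of the geometry at the head, the barrier in electronic energy above the minimum at the reactant end of the path in the gas phase, always with the saddle point and the minima on both sides as optimised at B3LYP-D3(BJ)/def2-SVP, comes to 63.4 kcal/mol at B3LYP-D3(BJ)/def2-SVP, 64.1 kcal/mol at B3LYP/def2-SVP and 62.9 kcal/mol at ωB97M-V/def2-TZVP.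

One question is left: what separates the two ends of the path? The calculation returns a reaction energy in electronic energy between the minima at the two ends of the path at B3LYP-D3(BJ)/def2-SVP in the gas phase that comes to 12.0 kcal/mol. Next stands a reaction energy in electronic energy between the minima at the two ends of the path at B3LYP/def2-SVP//B3LYP-D3(BJ)/def2-SVP in the gas phase that comes to 11.1 kcal/mol. Last comes a reaction energy in electronic energy between the minima at the two ends of the path at ωB97M-V/def2-TZVP//B3LYP-D3(BJ)/def2-SVP in the gas phase that comes to 9.2 kcal/mol.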